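The forecaster's first thought on seeing `C[C:3]1=[C:9](Br)[CH2:6][O:8][S@:7](=O)[CH2:1]1>>C[C:3]([C:9](Br)=[CH2:6])=[CH2:1].O=[S:7]=[O:8]` was of a ring that should open at two bonds at once. As drawn, from left to right, this step is a retro-hetero-Diels-Alder loss of sulfur dioxide from a sultine to a diene.

Let us take our time and read the board. The ring has six members: C1, C3, C9, C6, O8 and S7. C3 carries the methyl group, C9 carries the bromine, and a double bond joins those two atoms. S7 carries a second oxygen outside the ring. On the right we have a diene and sulfur dioxide, so two bonds must break, C1-S7 and C6-O8. Along the way C1-C3 rises to a double bond and C9-C6 rises to a double bond. C3-C9 drops to a single bond, and O8-S7 rises to a double bond.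

Now we follow the forecaster's reasoning. The forecaster reasoned that the ring contained a weak carbon-sulfur bond and was set up to expel a very stable small molecule. The forecaster expected both features to ease the climb. The methyl group and the bromine should help the diene that forms. The forecaster thought the bromine would weaken the carbon-oxygen bond at C6 by pulling electron density, and it expected a barrier below that of a sultine without substituents.

Then come the two lengths. The forecaster judged the carbon-sulfur bond to be longer and weaker by nature, so it expected that bond to be stretched further at the saddle point. The carbon-oxygen bond should stay tighter, since the forming allylic system would assist its cleavage. Both bonds would be substantially but incompletely broken at that point, and the diene would be only partly conjugated. The forecaster concluded that the transition state should lie midway between reactant and products.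

We turn to the calculation now and take one question at a time. A word on terms: by bond order is meant the Wiberg bond order in the IAO basis, by charge the IAO charge, at B3LYP-D3(BJ)/def2-SVP.

We start with the carbon-sulfur bond, and the calculation has a C1-S7 distance of 1.84 Å at the reactant end of the path and a C1-S7 distance of 2.24 Å at the transition state. The forecast of 2.45 Å for C1-S7 proved 0.21 Å too long.

Next on the board goes C6-O8, with a C6-O8 distance of 1.42 Å at the reactant end of the path and a C6-O8 distance of 1.98 Å at the transition state. As to the second bond of the pair, the forecast of 2.05 Å for C6-O8 proved 0.07 Å too long, which counts as a hit. C1-S7 remains the longer bond, but C6-O8 has lengthened more, so the guess that the carbon-sulfur bond would be stretched further does not hold.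

Now we ask how far each bond has travelled. For the two breaking bonds, the bond order of C1-S7 at the transition state, 0.42, and that of C6-O8, 0.39, are about the same. C1-S7 stands at 53% of its change in bond order at the transition state, and C6-O8 stands at 60% of its change in bond order. On average the two breaking bonds stand at 56% of their change in bond order. Around the carbon chain, the saddle point shows a C1-C3 bond order of 1.34, a C9-C6 bond order of 1.43 and a C3-C9 bond order of 1.37. In the departing fragment we write down an O8-S7 bond order of 1.10. The calculation also assigns a synchronicity of 0.94 at the transition state. On the look of the saddle point, the blind forecast that the transition state would be central holds: the transition state is central.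

What about the charges? We write each atom's two values side by side on the board. The oxygen in the ring carries a charge of -0.56 e on O8 at the reactant end of the path and a charge of -0.69 e on O8 at the transition state. Its sulfur neighbour carries a charge of 1.25 e on S7 at the reactant end of the path and a charge of 1.27 e on S7 at the transition state. At one carbon end we read a charge of -0.40 e on C1 at the reactant end of the path and a charge of -0.35 e on C1 at the transition state. At the other carbon end we read a charge of -0.06 e on C6 at the reactant end of the path and a charge of -0.13 e on C6 at the transition state.

That leaves the energies. For these, the level is B3LYP-D3(BJ)/def2-TZVP//B3LYP-D3(BJ)/def2-SVP in the gas phase, the energies are given in electronic energy and a barrier is counted from the reactant at its lowest located minimum, unless something else is named. We begin with the two sides of the step, where the calculation places a 7.8 kcal/mol reaction energy at B3LYP-D3(BJ)/def2-TZVP//B3LYP-D3(BJ)/def2-SVP in the gas phase, in electronic energy, between the separate, relaxed molecules of the two sides.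

Does the medium touch the climb? The barrier, counted from the reactant at its lowest located minimum, moves by 0.4 kcal/mol on the way from the gas phase into the SMD (solvation model based on density) continuum model of acetonitrile, at B3LYP-D3(BJ)/def2-SVP, in electronic energy: the two values count as about the same. We try one more continuum, and the barrier, counted from the reactant at its lowest located minimum, moves by 0.2 kcal/mol on the way from the gas phase into the SMD (solvation model based on density) continuum model of toluene, at B3LYP-D3(BJ)/def2-SVP, in electronic energy: the two values count as about the same.

Now we come to the height itself. Level after level on the same structures (the saddle point and the minima on both sides, from B3LYP-D3(BJ)/def2-SVP), the barrier in electronic energy above the reactant at its lowest located minimum in the gas phase reads 21.7 kcal/mol at B3LYP-D3(BJ)/def2-SVP, 27.2 kcal/mol at PBE0-D3(BJ)/def2-SVP, 22.9 kcal/mol at PBE0-D3(BJ)/def2-TZVP, 25.5 kcal/mol at ωB97M-V/def2-TZVP and 16.9 kcal/mol at B3LYP-D3(BJ)/def2-TZVP. The blind forecast of 26.0 kcal/mol for the barrier in electronic energy above the reactant at its lowest located minimum at B3LYP-D3(BJ)/def2-TZVP//B3LYP-D3(BJ)/def2-SVP in the gas phase proved 9.1 kcal/mol too high.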